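The diene `[CH2:7]=[CH:1]/[CH:2]=[CH:4]\C#N` bears a cyano group on C4, at one end of its chain of four carbons, while the other end, C7, is a methylene end. The dienophile `O=C/[CH:6]=[CH:5]/Cl` carries an aldehyde group on C6 and a chlorine on C5, and each of its two alkene carbons thus has a substituent of its own. With labels, the two molecules are `N#C/[CH:4]=[CH:2]\[CH:1]=[CH2:7]` and `O=C/[CH:6]=[CH:5]/Cl`.

Two bonds must form, and the ends of the diene can meet the dienophile in two ways. In the ortho pairing C7 joins C5 and C4 joins C6, which places the cyano and aldehyde groups on neighbouring ring carbons. In the meta pairing C7 joins C6 and C4 joins C5, which places the chlorine on the ring carbon beside the one with the cyano group. Either way C1-C2 rises to a double bond, while C7-C1, C2-C4 and C5-C6 drop to single bonds. Each pairing goes by an endo and an exo path, and the same two molecules therefore have four paths: endo ortho, endo meta, exo meta and exo ortho. For the endo ortho path the full scheme is `N#C/[CH:4]=[CH:2]\[CH:1]=[CH2:7].O=C/[CH:6]=[CH:5]/Cl>>N#C[C@@H:4]1[CH:2]=[CH:1][CH2:7][C@H:5](Cl)[C@H:6]1C=O`.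

The forecaster reasoned that C4 would want to bond to C5, which it judged the most electron-poor carbon of the dienophile. It reasoned that the chlorine lone pairs would push density onto C6 and that C6 would then prefer C7. The forecaster expected that both meta paths would have barriers below both ortho paths. Within the meta pair it expected that the endo path would come below the exo path. Within the ortho pair it mistakenly thought that the endo aldehyde would sit beside the cyano group on C4, and it judged that placement unfavourable; with this Z diene the endo aldehyde in fact ends up trans to the cyano group, and the exo one cis. The forecaster expected that the exo ortho path would come below the endo ortho path and that the endo ortho path would be the highest of the four.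

What follows is electronic energy at ωB97M-V/def2-TZVP on geometries from B3LYP-D3(BJ)/def2-SVP in the gas phase wherever nothing else is named, with each barrier counted from the separated molecules. On the ranking of the four barriers, the blind forecast that the barriers would rise in the order the endo meta path, the exo meta path, the exo ortho path and the endo ortho path does not hold: in rising order of the barrier in electronic energy above the separated molecules at ωB97M-V/def2-TZVP//B3LYP-D3(BJ)/def2-SVP in the gas phase: the endo ortho path, 21.9 kcal/mol; the endo meta path, 23.5 kcal/mol; the exo meta path, 25.8 kcal/mol, and the exo ortho path, 25.8 kcal/mol, about the same.

What do the four structures at the top of these barriers look like? The bond orders are of Wiberg's kind, in the IAO basis and the charges are IAO charges, at B3LYP-D3(BJ)/def2-SVP. The endo ortho path comes to its transition state with C7-C5 at 1.95 Å and C4-C6 at 2.71 Å at the transition state of the endo ortho path, and at the transition state of the endo ortho path, C7-C5 is further along than C4-C6. The exo ortho path comes to its transition state with C7-C5 at 2.03 Å and C4-C6 at 2.58 Å at the transition state of the exo ortho path, and C7-C5 is further along than C4-C6 at the transition state of the exo ortho path. In the meta pairing the endo path has C7-C6 at 2.27 Å and C4-C5 at 2.24 Å at the transition state of the endo meta path, and C4-C5 and C7-C6 are about equally far along at the transition state of the endo meta path. The exo path of that pairing has C7-C6 at 2.29 Å and C4-C5 at 2.25 Å at the transition state of the exo meta path, and C4-C5 and C7-C6 are about equally far along at the transition state of the exo meta path. As for the position along the path, the transition state is early in all four paths.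

The products come next. The endo ortho path has a reaction energy of -41.7 kcal/mol in electronic energy between the separate, relaxed molecules of the two sides at ωB97M-V/def2-TZVP//B3LYP-D3(BJ)/def2-SVP in the gas phase on the endo ortho path. The endo meta path has a reaction energy of -41.6 kcal/mol in electronic energy between the separate, relaxed molecules of the two sides at ωB97M-V/def2-TZVP//B3LYP-D3(BJ)/def2-SVP in the gas phase on the endo meta path. The exo meta path shows a reaction energy of -40.7 kcal/mol in electronic energy between the separate, relaxed molecules of the two sides at ωB97M-V/def2-TZVP//B3LYP-D3(BJ)/def2-SVP in the gas phase on the exo meta path. The exo ortho path shows a reaction energy of -42.7 kcal/mol in electronic energy between the separate, relaxed molecules of the two sides at ωB97M-V/def2-TZVP//B3LYP-D3(BJ)/def2-SVP in the gas phase on the exo ortho path.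

Now the two endo paths side by side. In the calculation, the barrier in electronic energy above the separated molecules at ωB97M-V/def2-TZVP//B3LYP-D3(BJ)/def2-SVP in the gas phase of the endo ortho path lies 1.6 kcal/mol below that of the endo meta path. Of these two, the endo ortho path is favoured over the endo meta path, of the paths computed. Across the two pairings the series spans a range of 3.9 kcal/mol between the lowest and the highest value of the barrier in electronic energy above the separated molecules at ωB97M-V/def2-TZVP//B3LYP-D3(BJ)/def2-SVP in the gas phase in the series.

The two endo paths can also be read at the level of the geometries. The endo ortho path there has a barrier on the endo ortho path of 14.3 kcal/mol in electronic energy above the separated molecules at B3LYP-D3(BJ)/def2-SVP in the gas phase. The endo meta path there has a barrier on the endo meta path of 16.8 kcal/mol in electronic energy above the separated molecules at B3LYP-D3(BJ)/def2-SVP in the gas phase.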